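What can be read off first, in `COC(=O)[C:1]#[N+:6][N-:3]C.C1[CH:4]=[CH:5]1>>COC(=O)[C:1]1=[N:6][N:3](C)[C@@H:5]2C[C@H:4]12`, is which groups sit on or next to the reacting atoms. As drawn, from left to right, this step is a 1,3-dipolar cycloaddition of a nitrile imine to an alkene.

In the nitrile imine, `C[N-:3][N+:6]#[C:1]C(=O)OC`, the reacting atoms run in a chain: C1, N6, N3. C1 carries a methyl ester group through its carbonyl carbon and is joined to N6 by a triple bond as drawn. N6 carries no group of its own; it stands between C1 and N3 and bears the formal positive charge. N3 bears the formal negative charge and a methyl group. The alkene, `[CH:5]1=[CH:4]C1`, is cyclopropene, a ring of three carbon atoms. Its double bond is C4-C5. Each of these two atoms carries one hydrogen, and both are tied to the same methylene carbon, which stands next to them and has no bond on the list of those that change.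

Two bonds form in this step, and each joins one end of the nitrile imine to one alkene carbon: the carbon end gives C1-C4 and the nitrogen end gives N3-C5. C1-N6 goes from the triple bond drawn in the reactant to the double bond drawn in the product, and C4-C5 drops to a single bond. No bond breaks as drawn, and every atom of both reactants ends up in the one product, `COC(=O)C1=NN(C)[C@@H]2C[C@H]12`. At the saddle point the reacting atoms form a ring of five atoms.

In the drawn product the formal charges on N6 and N3 are gone. C1 keeps the methyl ester group and now carries C4. N3 keeps its methyl group and now carries C5. C4 and C5 each keep one hydrogen and stay tied to the methylene carbon, so the three-membered ring of the alkene remains, and it shares C4 and C5 with the ring closed by the two new bonds. The product drawing also fixes the configuration at C4 and C5. The drawings give the two ends of the step and nothing of the path between them.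

Counted from the complex of the two partners, the energies are electronic, at B3LYP-D3(BJ)/def2-SVP in the gas phase; how far a bond has come is measured by the share made of its change in Wiberg bond order from end to end of the path. 3.5 kcal/mol up to the saddle point, -89.5 kcal/mol from end to end of the path. The saddle point has C1-C4 at 2.38 Å (bond order 0.18) and N3-C5 at 2.58 Å (bond order 0.14). On the mean the two forming bonds have come 15% of their way at the saddle point; the 273 steps of its class computed alike show a median of 23%, eight of ten between 19% and 26%: this step lies under the lower end of that span. Halved at the median of their reaction energies, -56.0 kcal/mol, these steps show a median of 22% at the saddle points of the more downhill half and of 25% in the other half: in this class the bonds have come less far at the saddle points of the more downhill steps; this step is of the more downhill half. Three classes, computed alike and ordered by their median reaction energies, each with that median and, behind it, the median of how far the bonds have come at its saddle points: this step's class, 273 steps: -56.0 kcal/mol, 23%; a 6 pi electrocyclic ring closure, 174 steps: -22.7 kcal/mol, 40%; a Diels-Alder reaction of an azine with an alkene, 210 steps: -7.0 kcal/mol, 42%. In this step's class the bonds have come within 4 points of the class's median in eight of ten or more of the steps: so much to allow for on a next step of the class; less far the more downhill that next step is. At the more reliable ωB97M-V/def2-TZVP the median reaction energy for the Diels-Alder reaction of an azine with an alkene would be about -13 kcal/mol in place of -7.0 kcal/mol.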